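`C[C:7]1=[CH:4]C[CH:2]=[CH:1]1.C[CH:9]=[O:8]>>C[C:7]1=[CH:1][C@@H:2]2C[C@H:4]1[O:8][C@@H:9]2C`

`COC(=O)[C:7]1=[CH:4]C[CH:2]=[CH:1]1.C[CH:9]=[O:8]>>COC(=O)[C:7]1=[CH:1][C@H:2]2C[C@@H:4]1[O:8][C@H:9]2C`

Read from left to right, both reactions drawn here are of one class: each is a hetero-Diels-Alder reaction of a diene with a heterodienophile.

Same in both the methyl member and the methoxycarbonyl member: the heterodienophile is acetaldehyde, its carbonyl joining C9 and O8, with a methyl group on C9. The diene is a five-membered carbon ring with double bonds C7-C4 and C2-C1, linked by the single bond C1-C7. An unlabelled methylene closes the ring between C2 and C4, the two ends of the diene.

Two bonds form, C2-C9 and C4-O8. No bond breaks outright. C9-O8 drops to a single bond, as do C7-C4 and C2-C1, and C1-C7 rises to a double bond.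

The one change sits on C7: a methyl group in the methyl member, a methoxycarbonyl group, attached through its carbonyl carbon, in the methoxycarbonyl member. C7 is an inner carbon of the diene and takes part in neither new bond. It is the direct neighbour of C4, which gains O8, and stands two bonds away from C2, which gains C9.

Each product is a bicycle with bridgeheads C2 and C4, linked three ways: through the old methylene, through C1 and C7, and through C9 and O8. The changed group stays on C7, now an alkene carbon next to bridgehead C4.

Either member's barrier starts from the separated molecules; no structure is optimised anew in the solvent model: the geometries are the gas-phase ones; a gap is called only where it is larger than 1.0 kcal/mol; every barrier below is an electronic energy at B3LYP-D3(BJ)/def2-SVP. The methyl member comes to a barrier of 18.1 kcal/mol in the gas phase, the methoxycarbonyl member to one of 16.9 kcal/mol, a gap of 1.2 kcal/mol with the methoxycarbonyl member as the lower. In a conductor-like polarizable continuum model of acetonitrile one finds a barrier of 19.2 kcal/mol for the methyl member and of 18.6 kcal/mol for the methoxycarbonyl member; with 0.6 kcal/mol between the two, the barriers are too close to call. The change from the gas phase to the conductor-like model of acetonitrile moves the methyl member's barrier by +1.1 kcal/mol and the methoxycarbonyl member's by +1.7 kcal/mol; the gap between the two, counted as the methoxycarbonyl member's barrier less the methyl member's, changes from -1.2 kcal/mol to -0.6 kcal/mol, by 0.6 kcal/mol. With 501 pairs of 513 reactions of this class counted, a gap moves by 0.6 kcal/mol in the median where a barrier moves by 0.9 kcal/mol (sizes alone), and by 1.3 kcal/mol or less in eight pairs of ten; counted over the 350 pairs whose gap is called in the gas phase: the same order in the conductor-like model of acetonitrile in 322, the other order in none, too close to call in 28; the count holds this pair too. For a further pair of this class, the gap in the gas phase stands for the gap in the conductor-like model of acetonitrile, give or take 1.3 kcal/mol in eight cases of ten; a barrier by itself moves by 0.9 kcal/mol in the median, more than a gap (0.6 kcal/mol) but less than twice as far; these numbers are on the change of medium alone, not on how true the continuum model is. Worked on this pair: a move of 0.6 kcal/mol, within the 1.3 kcal/mol that eight of ten keep; and the order that is called in the gas phase cannot be called in the conductor-like model of acetonitrile.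

How often such an estimate holds was counted on some computed cases of the class; for further cases it may hold less often.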